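`C[C@H:8]1[C:3](=O)[CH:2]=[C:6]1c1ccc(Cl)cc1`

On the four-membered ring of the reactant, C8 carries a methyl group and a hydrogen, C6 carries a para-chlorophenyl group, C2 carries a hydrogen, and C3 is the carbonyl carbon. The ring atoms are C2, C3, C6 and C8; C2 and C6 share the ring's double bond, and the carbonyl carbon C3 is joined directly to the methyl-bearing C8. The step as drawn is `C[C@H:8]1[C:3](=O)[CH:2]=[C:6]1c1ccc(Cl)cc1>>C/[CH:8]=[C:6](\c1ccc(Cl)cc1)[CH:2]=[C:3]=O`. The step drawn here, read from left to right, is an electrocyclic ring opening of a cyclobutenone to a vinylketene. Read across the arrow, C3-C8 breaks. C3-C2 rises to a double bond, C6-C8 rises to a double bond, and C2-C6 drops to a single bond. The methyl group stays on C8, the chlorophenyl group on C6, and the oxygen on C3.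

The saddle point and the minima on both sides were optimised at B3LYP-D3(BJ)/def2-SVP in the gas phase; every other level discussed here is a single point on those geometries. How high is the barrier of this one saddle point at each level? What energy separates the ring from the open chain? And how far does each single point stand from the geometry's own level? What follows is electronic energy at B3LYP-D3(BJ)/def2-SVP in the gas phase wherever nothing else is named, with each barrier counted from the reactant at its lowest located minimum. For this step, level after level on the same structures (the saddle point and the minima on both sides, from B3LYP-D3(BJ)/def2-SVP), the barrier in electronic energy above the reactant at its lowest located minimum in the gas phase reads 25.1 kcal/mol at B3LYP-D3(BJ)/def2-SVP, 26.0 kcal/mol at B3LYP/6-31G(d), 23.8 kcal/mol at B3LYP-D3(BJ)/def2-TZVP, 27.1 kcal/mol at M06-2X/6-311+G(d,p) and 28.9 kcal/mol at ωB97X-D/6-311+G(d,p).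

Now the reaction energies. This step carries a reaction energy in electronic energy between the reactant and the product, each at its lowest located minimum at B3LYP-D3(BJ)/def2-SVP in the gas phase that comes to 0.8 kcal/mol. The calculation then returns a reaction energy in electronic energy between the reactant and the product, each at its lowest located minimum at B3LYP/6-31G(d)//B3LYP-D3(BJ)/def2-SVP in the gas phase that comes to 3.0 kcal/mol. The next single point assigns the step a reaction energy in electronic energy between the reactant and the product, each at its lowest located minimum at B3LYP-D3(BJ)/def2-TZVP//B3LYP-D3(BJ)/def2-SVP in the gas phase that comes to -1.4 kcal/mol. For the same pair of structures there is also a reaction energy in electronic energy between the reactant and the product, each at its lowest located minimum at M06-2X/6-311+G(d,p)//B3LYP-D3(BJ)/def2-SVP in the gas phase that comes to 0.5 kcal/mol. The remaining level supplies a reaction energy in electronic energy between the reactant and the product, each at its lowest located minimum at ωB97X-D/6-311+G(d,p)//B3LYP-D3(BJ)/def2-SVP in the gas phase that comes to 3.3 kcal/mol.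

Now the shifts of the barrier, level by level. With B3LYP-D3(BJ)/def2-SVP as the reference, B3LYP/6-31G(d)//B3LYP-D3(BJ)/def2-SVP moves the barrier, counted from the reactant at its lowest located minimum, by no more than 0.9 kcal/mol, which counts as about the same, in electronic energy in the gas phase. In the same way, with B3LYP-D3(BJ)/def2-SVP as the reference, B3LYP-D3(BJ)/def2-TZVP//B3LYP-D3(BJ)/def2-SVP gives a barrier, counted from the reactant at its lowest located minimum, that is 1.3 kcal/mol lower, in electronic energy in the gas phase. For this saddle point, with B3LYP-D3(BJ)/def2-SVP as the reference, M06-2X/6-311+G(d,p)//B3LYP-D3(BJ)/def2-SVP gives a barrier, counted from the reactant at its lowest located minimum, that is 2.0 kcal/mol higher, in electronic energy in the gas phase. Then, with B3LYP-D3(BJ)/def2-SVP as the reference, ωB97X-D/6-311+G(d,p)//B3LYP-D3(BJ)/def2-SVP gives a barrier, counted from the reactant at its lowest located minimum, that is 3.8 kcal/mol higher, in electronic energy in the gas phase.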